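`C/[N:7]=[C:8](\c1cc(F)cc(F)c1)[O:3][c:9]1ccccc1>>C[N:7]([C:8](c1cc(F)cc(F)c1)=[O:3])[c:9]1ccccc1`

`C/[N:7]=[C:8](\CC#N)[O:3][c:9]1ccccc1>>C[N:7]([C:8](CC#N)=[O:3])[c:9]1ccccc1`

As drawn, from left to right, either reaction is a Chapman rearrangement.

The same four atoms react in both: N7, C8, O3 and C9. Each reactant is an imidate. Its C8 is double-bonded to N7, which bears a methyl group, and single-bonded to O3, which links it to C9, a carbon of an unsubstituted phenyl ring. In both reactions C9-N7 forms and C9-O3 breaks, so the phenyl ring passes from O3 to N7. In the same step, O3-C8 rises to a double bond and C8-N7 drops to a single bond.

The one group that is changed stands on C8. In the 3,5-difluorophenyl member it is a benzene ring joined to C8 through a ring carbon, with a fluorine atom at each of the two meta positions. In the cyanomethyl member it is a methylene carbon joined to C8 and bearing a cyano group. C8 keeps the same three neighbours from reactant to product, and the group therefore stands on an atom that neither gains nor loses a bond, next to N7 and O3, the two atoms that do.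

Each product is a tertiary amide in which N7 carries the methyl group, the phenyl ring and the acyl carbon C8. The 3,5-difluorophenyl member gives a benzamide, and the cyanomethyl member gives a cyanoacetamide.

The two barriers have one kind of zero: the reactant at its lowest located minimum; the energies at both levels rest on the geometries optimised at B3LYP-D3(BJ)/def2-SVP; every barrier below is an electronic energy in the gas phase; at 1.0 kcal/mol or less a gap counts as too close to call.

The 3,5-difluorophenyl member's barrier stands at 40.1 kcal/mol and the cyanomethyl member's at 42.7 kcal/mol at B3LYP/def2-SVP, a gap of 2.6 kcal/mol with the 3,5-difluorophenyl member as the lower.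

At B3LYP-D3(BJ)/def2-SVP the calculation gives 40.3 kcal/mol for the 3,5-difluorophenyl member and 42.5 kcal/mol for the cyanomethyl member; between the two lies a gap of 2.2 kcal/mol, the 3,5-difluorophenyl member being the lower.

The barriers move by +0.2 kcal/mol for the 3,5-difluorophenyl member and by -0.2 kcal/mol for the cyanomethyl member between B3LYP/def2-SVP and B3LYP-D3(BJ)/def2-SVP; the gap between the two, counted as the cyanomethyl member's barrier less the 3,5-difluorophenyl member's, changes from +2.6 kcal/mol to +2.2 kcal/mol, by 0.4 kcal/mol.

Taking the counted pairs of the class together, 178 pairs of 132 reactions, a single barrier moves by a median of 0.2 kcal/mol, the gap of a pair by a median of 0.2 kcal/mol, signs left aside; eight of ten gaps keep within 0.8 kcal/mol; counted over the 94 pairs whose gap is called at B3LYP/def2-SVP: the same order at B3LYP-D3(BJ)/def2-SVP in 86, the other order in none, too close to call in 8; the count holds this pair too.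

Turning to a further pair of the class, carry the gap over from B3LYP/def2-SVP to B3LYP-D3(BJ)/def2-SVP unchanged and allow 0.8 kcal/mol, which covers eight cases of ten; against a gap's 0.2 kcal/mol, a barrier's own median move is 0.2 kcal/mol: no more; none of these numbers says how accurate either level is.

This pair's own move of the gap, 0.4 kcal/mol, lies within the 0.8 kcal/mol of eight in ten; the pair's order holds: the 3,5-difluorophenyl member has the lower barrier at B3LYP/def2-SVP and at B3LYP-D3(BJ)/def2-SVP.

How often such an estimate holds was counted on some computed cases of the class; for further cases it may hold less often.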